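Can you take me through this step bond by bond: `C[C:1](=[CH2:7])[CH2:9][O:3][S@@:8](=O)c1cccc(F)c1>>C[C:1]([CH2:7][S:8](=O)(c1cccc(F)c1)=[O:3])=[CH2:9]`?

Start with the ring of five reacting atoms in which the bonds change: C7, C1, C9, O3 and S8. C7 is a methylene end, double-bonded to C1. C1 carries a methyl group and is joined to C9, a methylene carbon bonded to O3. O3 is bonded to S8, and S8 also carries another oxygen and a fluorine-bearing phenyl ring.

The step drawn here, read from left to right, is a [2,3] rearrangement of an allyl sulfinate to an allyl sulfone.

Now compare the two sides of the drawing. C7-S8 forms and C9-O3 breaks. Around them, C7-C1 drops to a single bond, C1-C9 rises to a double bond, and O3-S8 rises to a double bond.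

One word on the yardstick for what comes next: charges are IAO charges and bond orders are Wiberg bond orders in the IAO basis, at B3LYP-D3(BJ)/def2-SVP.

That leaves several open questions. Does one bond move first, or do both move in one go? Is there an intermediate on the way? How far has each bond come at the saddle point? Which atoms change their charge? How high is the climb, and where does the step end?

Begin with the geometry: the optimised structure shows 2.55 Å for C7-S8 and 2.08 Å for C9-O3 at the transition state. For scale, the path begins with C9-O3 at 1.44 Å at the reactant end of the path and ends with C7-S8 at 1.84 Å at the product end of the path. The saddle point carries a single imaginary frequency of 326i cm-1, and of the stretching of the two forming and breaking bonds in the imaginary mode, C9-O3 makes up 83%.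

Turning to the sequence, along the path C9-O3 changes before C7-S8. In terms of bond order, C9-O3 has made 62% of its change in bond order at the transition state, while C7-S8 has made 28% of its change in bond order. On the matter of an intermediate, the path runs in one stage. As for its place between reactant and product, the saddle point is central, and on average the two forming and breaking bonds stand at 45% of their change in bond order at the transition state.

Next, the charges on the oxygen and the sulfur of the ring. For the oxygen, set O3 with a charge of -0.57 e at the reactant end of the path beside O3 with a charge of -0.75 e at the transition state. For the sulfur, set S8 with a charge of 1.24 e at the reactant end of the path beside S8 with a charge of 1.44 e at the transition state.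

Now the energies, where the level is PBE0-D3(BJ)/def2-SVP//B3LYP-D3(BJ)/def2-SVP in the gas phase, the energies are given in electronic energy and a barrier is counted from the reactant at its lowest located minimum, unless something else is named. The step has to pass a barrier that comes to 38.4 kcal/mol above the reactant at its lowest located minimum, in electronic energy at PBE0-D3(BJ)/def2-SVP//B3LYP-D3(BJ)/def2-SVP in the gas phase. It closes with a reaction energy of -1.5 kcal/mol between the reactant and the product, each at its lowest located minimum, in electronic energy at PBE0-D3(BJ)/def2-SVP//B3LYP-D3(BJ)/def2-SVP in the gas phase. Oxidised sulfur needs a larger basis than def2-SVP. For steps of this kind the more reliable ωB97M-V/def2-TZVP puts the reaction energy about 10 kcal/mol lower than PBE0-D3(BJ)/def2-SVP does, which would make it about -12 kcal/mol for this step.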